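`CS(=O)(=O)[N:6]=[N+:5]=[N-:4].CC(C)(C)OC[C:1]#[CH:8]`

Which bonds have to be made and which broken, among N6, N4, C8 and C1, in `CS(=O)(=O)[N:6]=[N+:5]=[N-:4].CC(C)(C)OC[C:1]#[CH:8]>>CC(C)(C)OC[c:1]1[n:4][n:5][n:6](S(C)(=O)=O)[cH:8]1`?

The step drawn here, read from left to right, is a 1,3-dipolar cycloaddition of an azide to an alkyne.

Two bonds form, N6-C8 and N4-C1. No bond breaks: every atom of both reactants stands in the product as drawn. N5-N4, drawn double in the azide, and C8-C1, drawn triple in the alkyne, both remain as bonds between the same atoms.

What are the two molecules? The azide is methanesulfonyl azide. Its sulfur carries a methyl group and two oxo groups and is bonded to N6. The chain of three nitrogens runs N6, N5, N4, with a formal positive charge on the central N5 and a formal negative charge on the terminal N4. The alkyne is a terminal one. C8 bears a hydrogen, and C1 bears a methylene group, which is linked through oxygen to a tert-butyl group.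

Which end of the azide meets which end of the alkyne? N6, the nitrogen that bears the methanesulfonyl group, bonds to C8, the carbon that bears hydrogen. N4, bonded to N5 alone, bonds to C1, the carbon that bears the methylene group.

What is new in the product? A five-membered triazole ring, drawn aromatic, is made up of C1, N4, N5, N6 and C8. N6 bears the methanesulfonyl group, C8 its hydrogen and C1 the tert-butoxymethyl group, while N4 and N5 carry no substituent and no formal charge.

Electronic energies in the gas phase, barriers from the separated molecules; both levels on geometries from B3LYP-D3(BJ)/def2-SVP.

Between B3LYP-D3(BJ)/def2-SVP and B3LYP-D3(BJ)/def2-TZVP this step's barrier moves by +3.7 kcal/mol: from 12.3 kcal/mol to 16.0 kcal/mol.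

Its class, 131 steps computed alike, has a median of +3.6 kcal/mol for that change, with eight of ten from +3.0 kcal/mol to +4.9 kcal/mol: this step lies inside that span.

The barrier at B3LYP-D3(BJ)/def2-SVP with the class's median added came within 1.3 kcal/mol of the barrier at B3LYP-D3(BJ)/def2-TZVP in eight of ten or more of these steps: allow for as much on a next step of the class.

This step's own sum, 15.9 kcal/mol, misses its barrier at B3LYP-D3(BJ)/def2-TZVP by 0.1 kcal/mol: within the allowance; without the median added the miss is 3.7 kcal/mol; this step is one of the 131 steps counted.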